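Notes to self on this ring closure, starting from the drawings. The dipole is `CC[C:8](C)=[N+:4]=[N-:9]`. Its carbon end, C8, carries a methyl group and an ethyl group and is bonded to N4, which has the formal plus charge. N4 is bonded to the terminal N9, which has the formal minus charge and carries no group. The partner is `C[C:3]#[C:5]OC`. Its triple bond runs between C5 and C3. C5 carries the methoxy group through oxygen, and C3 carries a methyl group. Each end of the dipole can meet either end of the alkyne, and this gives a fork with two ring products.

One branch is the methoxy-bearing carbon at carbon path, `CC[C:8](C)=[N+:4]=[N-:9].CO[C:5]#[C:3]C>>CC[C@@:8]1(C)[N:4]=[N:9][C:3](C)=[C:5]1OC`. Here C8-C5 forms and N9-C3 forms, and the product is `CC[C@@:8]1(C)[N:4]=[N:9][C:3](C)=[C:5]1OC`. The methoxy group ends up on the ring carbon bonded to C8, and the methyl group on the ring carbon bonded to N9. The other branch is the methoxy-bearing carbon at nitrogen path, `CC[C:8](C)=[N+:4]=[N-:9].CO[C:5]#[C:3]C>>CC[C@:8]1(C)[N:4]=[N:9][C:5](OC)=[C:3]1C`. Here C8-C3 forms and N9-C5 forms, and the product is `CC[C@:8]1(C)[N:4]=[N:9][C:5](OC)=[C:3]1C`. The methoxy group now ends up on the ring carbon bonded to N9. Each branch forms two bonds. In both products C8-N4 drops to a single bond, and C5 and C3 are joined by a double bond. C8 becomes a ring carbon with four single bonds, still holding its ethyl and methyl groups.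

Which branch should be easier to reach? The forecaster reasoned that the diazo compound would be a nucleophilic dipole. It reasoned that C8 would hold most of the density of the filled orbital and N9 the larger coefficient of the empty one. The forecaster thought that the methoxy oxygen would push density onto C3 and leave C5 with the larger coefficient in the alkyne's empty orbital. Both orbital pairings should then match C8 with C5 and N9 with C3. The forecaster argued that the opposite orientation would be a mismatch in orbital and charge terms. The forecaster expected that the methoxy-bearing carbon at carbon path would have the lower barrier. It also guessed a size for the gap between the two barriers.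

The level is ωB97M-V/def2-TZVP//B3LYP-D3(BJ)/def2-SVP in the gas phase and the energies are given in electronic energy, unless something else is named; a barrier is counted from the complex of the two partners. The blind forecast that the methoxy-bearing carbon at carbon path would have the lower barrier holds: the barrier in electronic energy above the complex of the two partners at ωB97M-V/def2-TZVP//B3LYP-D3(BJ)/def2-SVP in the gas phase on the methoxy-bearing carbon at nitrogen path, 18.8 kcal/mol, is higher than that on the methoxy-bearing carbon at carbon path, 15.3 kcal/mol. As for the margin, the blind forecast of 3.0 kcal/mol for the gap by which the methoxy-bearing carbon at carbon path would lie below the other, both barriers taken in electronic energy above the complex of the two partners at ωB97M-V/def2-TZVP//B3LYP-D3(BJ)/def2-SVP in the gas phase, came out 0.5 kcal/mol too small, which counts as a hit.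

Now the geometry of the two saddle points. Charges are IAO charges and bond orders are Wiberg bond orders in the IAO basis, at B3LYP-D3(BJ)/def2-SVP. At each transition state the reacting atoms form a ring of five atoms: C8, N4, N9, C5 and C3. The transition state is early in both paths. One transition state has lengths of 2.24 Å for C8-C5 and 2.45 Å for N9-C3 at the transition state of the methoxy-bearing carbon at carbon path. The other has lengths of 2.37 Å for C8-C3 and 2.37 Å for N9-C5 at the transition state of the methoxy-bearing carbon at nitrogen path.

Back to the energies, with both paths on the common zero. The barrier in electronic energy above the complex of the two partners at ωB97M-V/def2-TZVP//B3LYP-D3(BJ)/def2-SVP in the gas phase of the methoxy-bearing carbon at carbon path lies 3.5 kcal/mol below that of the methoxy-bearing carbon at nitrogen path. The methoxy-bearing carbon at carbon path is favoured over the methoxy-bearing carbon at nitrogen path, of the paths computed.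

Next, the charges at the two ends of the dipole. The charge on C8 at the transition state of the methoxy-bearing carbon at nitrogen path, 0.03 e, and that at the transition state of the methoxy-bearing carbon at carbon path, 0.03 e, are about the same. At the nitrogen end, the charge on N9 at the transition state of the methoxy-bearing carbon at nitrogen path, -0.15 e, is more negative than that at the transition state of the methoxy-bearing carbon at carbon path, -0.12 e.

Then the two ring products. The reaction energy in electronic energy between the minima at the two ends of the path at ωB97M-V/def2-TZVP//B3LYP-D3(BJ)/def2-SVP in the gas phase on the methoxy-bearing carbon at carbon path, -63.9 kcal/mol, is higher than that on the methoxy-bearing carbon at nitrogen path, -66.5 kcal/mol.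

A second pair of barriers is worth keeping beside these. The calculation also has a barrier of 14.3 kcal/mol in electronic energy above the complex of the two partners at B3LYP-D3(BJ)/def2-SVP in the gas phase on the methoxy-bearing carbon at carbon path. Beside it stands a barrier of 17.2 kcal/mol in electronic energy above the complex of the two partners at B3LYP-D3(BJ)/def2-SVP in the gas phase on the methoxy-bearing carbon at nitrogen path.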